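Look at the drawing with me and begin with what sits on the atoms that react: `CC(=O)Oc1cc[c:6]([N:5]=[N+:7]=[N-:1])[n:4]c1>>CC(=O)Oc1cc[c:6]2[n:5][n:7][n:1][n:4]2c1`. What does C6 carry? It carries the azide group, a chain of three nitrogens tied to the ring through N5, with N7 in the middle and N1 at the free end. What stands next to C6? On one side is N4, the ring nitrogen, which bears no substituent of its own; on the other side is a ring carbon with a hydrogen. And N1, the other reacting end? It has N7 as its one neighbour and carries nothing else. Where is the remaining group? The acetoxy group sits on a ring carbon three bonds from C6 by either route around the ring, and a single ring carbon with a hydrogen separates that position from N4.

The step drawn here, read from left to right, is an azide-tetrazole ring closure.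

What are the two molecules, then? On the left you have a pyridine ring with an open azide chain, drawn with a formal plus charge on N7 and a formal minus charge on N1. On the right you have a molecule drawn with no formal charges, in which a five-membered ring is fused to the six-membered ring. Which atoms make up the new ring? Going around it, they are C6, N5, N7, N1 and N4, and C6 and N4 are the two atoms that both rings share.

Which bond has to form? N4-N1 is the new bond, running from the ring nitrogen to the free end of the azide chain, and it closes the ring. Does anything break? Nothing does as drawn: every link of the reactant is still there in the product. C6-N5 is drawn single on the left, and it gains double-bond character in the fused ring. N1 stays attached to N7 and takes on N4 as a further neighbour. The acetoxy group stands on the same ring carbon at both ends of the step.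

Energies are electronic, at B3LYP-D3(BJ)/def2-SVP in the gas phase, counted from the minimum at the reactant end of the path; how far a bond has come means the share made of its change in Wiberg bond order between the path's two ends. 20.6 kcal/mol is the barrier, +1.2 kcal/mol the reaction energy. The saddle point in numbers: N4-N1 1.98 Å (bond order 0.45). At the saddle point the forming bond has come 37% of its way; its class, 382 steps computed alike, has a median of 36%, with eight of ten from 23% to 39%: this step lies inside that span. Up to a reaction energy of +0.9 kcal/mol, their median, these steps make up the half with the lower reaction energies, with saddle points at a median of 25%; the other half at 38%: in this class the bonds have come less far at the saddle points of the steps with the lower reaction energies; this step is of the half with the higher reaction energies. Beside two other classes computed alike, from the most downhill on, each with its median reaction energy and the median of how far the bonds have come at its saddle points: a 1,3-dipolar cycloaddition of a nitrile sulfide to an alkyne, 205 steps: -75.4 kcal/mol, 18%; a transfer of two hydrogens from an amine borane to an imine, 36 steps: -19.1 kcal/mol, 38%; this step's class, 382 steps: +0.9 kcal/mol, 36%. In this step's class the bonds have come within 13 points of the class's median in eight of ten or more of the steps: so much to allow for on a next step of the class; less far the lower that next step's reaction energy. On the same geometries the more reliable ωB97M-V/def2-TZVP gives this step a reaction energy of -4.8 kcal/mol. In electronic energy the step is therefore downhill, not uphill. At ωB97M-V/def2-TZVP the median reaction energy for this step's class would be about -5 kcal/mol in place of +0.9 kcal/mol, so over half of the steps counted for it are downhill, not uphill. At ωB97M-V/def2-TZVP the median reaction energy for the 1,3-dipolar cycloaddition of a nitrile sulfide to an alkyne would be about -83 kcal/mol in place of -75.4 kcal/mol.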